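`C=C/[CH:5]=[C:3](CC)\[CH:2]=[CH:8]/[CH3:1]>>C=C[CH2:5]/[C:3](CC)=[CH:2]\[CH:8]=[CH2:1]`

`C=C/[CH:5]=[C:3](C(F)(F)F)\[CH:2]=[CH:8]/[CH3:1]>>C=C[CH2:5]/[C:3](C(F)(F)F)=[CH:2]\[CH:8]=[CH2:1]`

Read from left to right, both reactions drawn here are of one class: each is a [1,5]-sigmatropic hydrogen shift.

The two structures differ at one position: the ethyl member bears an ethyl group on C3, and the trifluoromethyl member bears a trifluoromethyl group there. Apart from that group, the two reactants share one open-chain conjugated triene. A vinyl group stands on C5, C5 is double-bonded to C3, C3 is singly bonded to C2, and C2 is double-bonded to C8. C8 carries the methyl carbon C1, and H1 is one of the three hydrogens on C1. In both reactions, H1-C1 breaks and H1-C5 forms, moving H1 from C1 to C5 along the chain. Within the chain, C3-C5 and C8-C2 each drop to a single bond, while C1-C8 and C2-C3 each rise to a double bond. The varied group therefore stands on an atom that has no bond to H1 on either side of the reaction. C3 is directly bonded to C5, the atom that receives H1, and lies three bonds from C1, the atom that gives it up. Each product is a conjugated diene running from C3 to the methylene end C1, and C5 is now a methylene carbon linking C3 to the vinyl group.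

A gap is called only where it is larger than 1.0 kcal/mol; both kinds of energy rest on the geometries computed at B3LYP-D3(BJ)/def2-SVP, and the harmonic frequencies are computed there too; all barriers here come from one level, B3LYP-D3(BJ)/def2-SVP, in the gas phase; for either member a barrier is the height above the reactant at its lowest located minimum; to get the zero-point-corrected energy, the harmonic vibrations' zero-point energy is added to the electronic energy.

The ethyl member comes to a barrier of 37.6 kcal/mol in electronic energy, the trifluoromethyl member to one of 38.6 kcal/mol, a gap of 1.0 kcal/mol: too close to call.

In the zero-point-corrected energy the barrier is 34.5 kcal/mol for the ethyl member and 35.6 kcal/mol for the trifluoromethyl member, a gap of 1.1 kcal/mol with the ethyl member as the lower.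

The change from electronic energy to the zero-point-corrected energy moves the ethyl member's barrier by -3.1 kcal/mol and the trifluoromethyl member's by -3.0 kcal/mol; the gap, the trifluoromethyl member's barrier less the ethyl member's, goes from +1.0 kcal/mol to +1.1 kcal/mol: a move of 0.1 kcal/mol.

For the 146 pairs counted in this class, which 105 reactions make up, the median size of a barrier's move is 3.0 kcal/mol, that of a gap's move 0.1 kcal/mol; 0.2 kcal/mol or less is the move of eight gaps in ten; 58 of the pairs have a gap that is called in electronic energy: in the zero-point-corrected energy the order is kept in 56 of these, turned round in none and too close to call in 2; this pair is one of those counted.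

Turning to a further pair of the class, what the gap is in electronic energy serves as the estimate in the zero-point-corrected energy, and eight of ten stay within 0.2 kcal/mol of that; against a gap's 0.1 kcal/mol, a barrier's own median move is 3.0 kcal/mol: twice as much or more; the 0.2 kcal/mol comes from the spread of the gaps' moves and says nothing of the error of the harmonic treatment.

With 0.1 kcal/mol, the move of this pair's gap lies within the allowance of 0.2 kcal/mol; in electronic energy the two are too close to call; in the zero-point-corrected energy the ethyl member has the lower barrier.

How often such an estimate holds was counted on some computed cases of the class; for further cases it may hold less often.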